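Before any number, what do the drawn structures themselves settle? The reaction as drawn is `Cl[C:4]#[CH:8].C[S:5][OH:1]>>C[S@@:5]([C:4](Cl)=[CH2:8])=[O:1]`. C4 carries the chlorine, C8 carries its own hydrogen, and a triple bond joins the two carbons. S5 carries a methyl group and is bonded to O1, and O1 carries H1. Which bonds have to change? Two bonds form, C4-S5 and C8-H1, and O1-H1 breaks. The step drawn here, read from left to right, is a syn addition of a sulfenic acid to an alkyne over five centres, giving the vinyl sulfoxide.

What level stands behind the structures? The saddle point and the minima on both sides were optimised at B3LYP-D3(BJ)/def2-SVP, and every other level used here is a single point on those geometries. The level is B3LYP-D3(BJ)/def2-SVP in the gas phase, the energies are given in electronic energy and a barrier is counted from the separated molecules, unless something else is named. Two questions are open. How far does the barrier differ from this level to each of the others? And how high is the barrier at each?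

Take the shifts first, and start with a change of basis set alone. Going from B3LYP-D3(BJ)/def2-SVP to B3LYP-D3(BJ)/6-31G(d)//B3LYP-D3(BJ)/def2-SVP, in electronic energy in the gas phase, moves the barrier, counted from the separated molecules, by 0.5 kcal/mol: the two values count as about the same. What of the two levels B3LYP/def2-SVP and B3LYP/6-31G(d)? For the first of these, going from B3LYP-D3(BJ)/def2-SVP to B3LYP/def2-SVP//B3LYP-D3(BJ)/def2-SVP, in electronic energy in the gas phase, raises the barrier, counted from the separated molecules, by 5.7 kcal/mol. For the second, going from B3LYP-D3(BJ)/def2-SVP to B3LYP/6-31G(d)//B3LYP-D3(BJ)/def2-SVP, in electronic energy in the gas phase, raises the barrier, counted from the separated molecules, by 6.2 kcal/mol. Another functional remains, on two basis sets, and the same question applies to each. On the first, going from B3LYP-D3(BJ)/def2-SVP to ωB97X-D/def2-SVP//B3LYP-D3(BJ)/def2-SVP, in electronic energy in the gas phase, raises the barrier, counted from the separated molecules, by 5.4 kcal/mol. On the second, going from B3LYP-D3(BJ)/def2-SVP to ωB97X-D/def2-TZVP//B3LYP-D3(BJ)/def2-SVP, in electronic energy in the gas phase, raises the barrier, counted from the separated molecules, by 6.6 kcal/mol.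

A shift alone leaves the barriers themselves unstated, so they come next, in the same order of levels. The starting value in the calculation is a barrier of 4.4 kcal/mol at B3LYP-D3(BJ)/def2-SVP in the gas phase, in electronic energy, above the separated molecules. The next entry is a barrier of 4.9 kcal/mol at B3LYP-D3(BJ)/6-31G(d)//B3LYP-D3(BJ)/def2-SVP in the gas phase, in electronic energy, above the separated molecules. Then comes a barrier of 10.1 kcal/mol at B3LYP/def2-SVP//B3LYP-D3(BJ)/def2-SVP in the gas phase, in electronic energy, above the separated molecules. After that stands a barrier of 10.6 kcal/mol at B3LYP/6-31G(d)//B3LYP-D3(BJ)/def2-SVP in the gas phase, in electronic energy, above the separated molecules. The remaining functional brings a barrier of 9.8 kcal/mol at ωB97X-D/def2-SVP//B3LYP-D3(BJ)/def2-SVP in the gas phase, in electronic energy, above the separated molecules. The series closes with a barrier of 11.0 kcal/mol at ωB97X-D/def2-TZVP//B3LYP-D3(BJ)/def2-SVP in the gas phase, in electronic energy, above the separated molecules.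

One quantity is still unknown: how far apart do the two ends of the step lie at each level? The computed starting value is a reaction energy of -33.5 kcal/mol at B3LYP-D3(BJ)/def2-SVP in the gas phase, in electronic energy, between the separate, relaxed molecules of the two sides. The next entry is a reaction energy of -39.7 kcal/mol at B3LYP-D3(BJ)/6-31G(d)//B3LYP-D3(BJ)/def2-SVP in the gas phase, in electronic energy, between the separate, relaxed molecules of the two sides. Then comes a reaction energy of -27.5 kcal/mol at B3LYP/def2-SVP//B3LYP-D3(BJ)/def2-SVP in the gas phase, in electronic energy, between the separate, relaxed molecules of the two sides. After that stands a reaction energy of -33.6 kcal/mol at B3LYP/6-31G(d)//B3LYP-D3(BJ)/def2-SVP in the gas phase, in electronic energy, between the separate, relaxed molecules of the two sides. The remaining functional brings a reaction energy of -31.6 kcal/mol at ωB97X-D/def2-SVP//B3LYP-D3(BJ)/def2-SVP in the gas phase, in electronic energy, between the separate, relaxed molecules of the two sides. The series closes with a reaction energy of -39.2 kcal/mol at ωB97X-D/def2-TZVP//B3LYP-D3(BJ)/def2-SVP in the gas phase, in electronic energy, between the separate, relaxed molecules of the two sides.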